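In `C[C:2](=[O:6])[C-:8](C)[N+:1]#[C:9]C(F)(F)F>>C[c:2]1[o:6][c:9](C(F)(F)F)[n:1][c:8]1C`, C9 carries the trifluoromethyl group and is drawn triply bonded to N1, which bears a formal positive charge. N1 is joined to C8, which bears a formal negative charge and a methyl group. C8 is bonded to C2, and C2 holds a second methyl group and the carbonyl oxygen O6. The five atoms O6, C2, C8, N1 and C9 thus form an open chain with O6 and C9 at its ends. One bond forms as drawn, C9-O6, and it closes the ring. C2-O6 drops to a single bond, N1-C9 drops to a double bond and C8-C2 rises to a double bond.

As drawn, from left to right, this step is a ring closure of a C-acyl nitrile ylide to an oxazole.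

How high is the barrier to this closure? And if one saddle point can be quoted as several numbers, what does each number count, and how far apart do they lie?

For all that comes next, unless something else is named, an energy here is an electronic energy at ωB97M-V/def2-TZVP on geometries from B3LYP-D3(BJ)/def2-SVP in the gas phase and a barrier is counted from the reactant at its lowest located minimum. The calculation finds a barrier that comes to 5.8 kcal/mol in electronic energy above the reactant at its lowest located minimum at ωB97M-V/def2-TZVP//B3LYP-D3(BJ)/def2-SVP in the gas phase.

Zero-point energy enters first, with a barrier that comes to 5.7 kcal/mol in electronic energy with zero-point energy above the reactant at its lowest located minimum at ωB97M-V/def2-TZVP//B3LYP-D3(BJ)/def2-SVP in the gas phase. Going from electronic energy to electronic energy with zero-point energy at B3LYP-D3(BJ)/def2-SVP in the gas phase moves the barrier, counted from the reactant at its lowest located minimum, by 0.1 kcal/mol: the two values count as about the same. Enthalpy brings a barrier that comes to 5.0 kcal/mol in enthalpy above the reactant at its lowest located minimum at ωB97M-V/def2-TZVP//B3LYP-D3(BJ)/def2-SVP in the gas phase. Free energy in the harmonic treatment brings a barrier that comes to 7.3 kcal/mol in free energy (harmonic, 1 atm) above the reactant at its lowest located minimum at ωB97M-V/def2-TZVP//B3LYP-D3(BJ)/def2-SVP in the gas phase. Going from electronic energy to free energy (harmonic, 1 atm) at B3LYP-D3(BJ)/def2-SVP in the gas phase raises the barrier, counted from the reactant at its lowest located minimum, by 1.5 kcal/mol. With the other standard state, the harmonic treatment brings a barrier that comes to 7.3 kcal/mol in free energy (harmonic, 1 M) above the reactant at its lowest located minimum at ωB97M-V/def2-TZVP//B3LYP-D3(BJ)/def2-SVP in the gas phase.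

The treatment of low modes after Grimme gives each vibration an entropy between that of a harmonic oscillator and that of a free rotor, closer to the rotor the softer the vibration, and keeps zero-point energy and enthalpy harmonic. This treatment brings a barrier that comes to 6.6 kcal/mol in free energy (low modes after Grimme, 1 atm) above the reactant at its lowest located minimum at ωB97M-V/def2-TZVP//B3LYP-D3(BJ)/def2-SVP in the gas phase. With the other standard state, it brings a barrier that comes to 6.6 kcal/mol in free energy (low modes after Grimme, 1 M) above the reactant at its lowest located minimum at ωB97M-V/def2-TZVP//B3LYP-D3(BJ)/def2-SVP in the gas phase.

How far does the barrier move when the geometries stay and the method is exchanged? One set of structures, the saddle point and the minima on both sides as optimised at B3LYP-D3(BJ)/def2-SVP, gives a barrier in electronic energy above the reactant at its lowest located minimum in the gas phase of 5.9 kcal/mol at B3LYP-D3(BJ)/def2-SVP, 5.7 kcal/mol at B3LYP/6-31G(d), 6.7 kcal/mol at ωB97X-D/def2-TZVP and 5.8 kcal/mol at ωB97M-V/def2-TZVP. Set against B3LYP-D3(BJ)/def2-SVP, B3LYP/6-31G(d)//B3LYP-D3(BJ)/def2-SVP moves the barrier, counted from the reactant at its lowest located minimum, by 0.2 kcal/mol: the two values count as about the same; both barriers are in electronic energy in the gas phase. Set against B3LYP-D3(BJ)/def2-SVP, ωB97X-D/def2-TZVP//B3LYP-D3(BJ)/def2-SVP moves the barrier, counted from the reactant at its lowest located minimum, by 0.8 kcal/mol: the two values count as about the same; both barriers are in electronic energy in the gas phase.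

Four continuum treatments come last, each taken on its own. At B3LYP-D3(BJ)/def2-SVP, in electronic energy, a conductor-like polarizable continuum model of acetonitrile in place of the gas phase moves the barrier, counted from the reactant at its lowest located minimum, by 0.3 kcal/mol: the two values count as about the same. At B3LYP-D3(BJ)/def2-SVP, in electronic energy, the SMD (solvation model based on density) continuum model of acetonitrile in place of the gas phase moves the barrier, counted from the reactant at its lowest located minimum, by 0.1 kcal/mol: the two values count as about the same. At B3LYP-D3(BJ)/def2-SVP, in electronic energy, a conductor-like polarizable continuum model of toluene in place of the gas phase moves the barrier, counted from the reactant at its lowest located minimum, by 0.0 kcal/mol: the two values count as about the same. At B3LYP-D3(BJ)/def2-SVP, in electronic energy, the SMD (solvation model based on density) continuum model of toluene in place of the gas phase moves the barrier, counted from the reactant at its lowest located minimum, by 0.5 kcal/mol: the two values count as about the same.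

Where does the step lead once the ring has closed? The path ends with a -44.6 kcal/mol reaction energy in electronic energy between the minima at the two ends of the path at B3LYP-D3(BJ)/def2-SVP in the gas phase. It also ends with a -51.4 kcal/mol reaction energy in electronic energy between the minima at the two ends of the path at ωB97M-V/def2-TZVP//B3LYP-D3(BJ)/def2-SVP in the gas phase.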